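How high is the barrier of the step `COC[C:6](=[O:2])[N:4](C)[Si:1](C)(C)C>>COC/[C:6]([O:2][Si:1](C)(C)C)=[N:4]\C` at each of five levels of theory, and what does each change of level do to it?

Si1-O2 is the bond to be made and Si1-N4 the bond to be broken. The silicon atom Si1, with its three methyl groups, starts on the nitrogen N4 and ends on the oxygen O2. N4 keeps its methyl group and C6 keeps its methoxymethyl group. In the drawn product N4-C6 rises to a double bond, and C6-O2 drops to a single bond. The step drawn here, read from left to right, is a 1,3-shift of a silyl group from nitrogen to oxygen.

The saddle point of this step and the minima on both sides were optimised at B3LYP-D3(BJ)/def2-SVP in the gas phase, and each other level is a single point on those structures. For the energies that come next, the level is B3LYP-D3(BJ)/def2-SVP in the gas phase and the energies are given in electronic energy, unless something else is named; a barrier is counted from the reactant at its lowest located minimum. Three matters are open. What does the dispersion term do to the barrier? What happens when B3LYP-D3(BJ)/def2-TZVP takes the place of the geometry's own level? And what happens with M06-2X/def2-TZVP and with ωB97X-D/def2-TZVP?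

Take the dispersion term to begin with: at B3LYP-D3(BJ)/def2-SVP, in electronic energy, the D3(BJ) dispersion term moves the barrier, counted from the reactant at its lowest located minimum, by 0.8 kcal/mol, which counts as about the same. Keeping the functional and changing the basis set is the next move: set against B3LYP-D3(BJ)/def2-SVP, B3LYP-D3(BJ)/def2-TZVP//B3LYP-D3(BJ)/def2-SVP moves the barrier, counted from the reactant at its lowest located minimum, by 0.3 kcal/mol, which counts as about the same, both in electronic energy in the gas phase. A different functional on that basis set comes next: set against B3LYP-D3(BJ)/def2-SVP, M06-2X/def2-TZVP//B3LYP-D3(BJ)/def2-SVP moves the barrier, counted from the reactant at its lowest located minimum, by 0.8 kcal/mol, which counts as about the same, both in electronic energy in the gas phase. The remaining shift belongs to the other functional on that basis set: set against B3LYP-D3(BJ)/def2-SVP, ωB97X-D/def2-TZVP//B3LYP-D3(BJ)/def2-SVP moves the barrier, counted from the reactant at its lowest located minimum, by 0.5 kcal/mol, which counts as about the same, both in electronic energy in the gas phase.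

Now the barriers themselves, in the same order of levels. The step has a 17.9 kcal/mol barrier in electronic energy above the reactant at its lowest located minimum at B3LYP-D3(BJ)/def2-SVP in the gas phase. Stripped of the dispersion term, the step has a 17.1 kcal/mol barrier in electronic energy above the reactant at its lowest located minimum at B3LYP/def2-SVP//B3LYP-D3(BJ)/def2-SVP in the gas phase. With the basis set changed, the saddle point stands at a 17.6 kcal/mol barrier in electronic energy above the reactant at its lowest located minimum at B3LYP-D3(BJ)/def2-TZVP//B3LYP-D3(BJ)/def2-SVP in the gas phase. The next functional yields a 17.1 kcal/mol barrier in electronic energy above the reactant at its lowest located minimum at M06-2X/def2-TZVP//B3LYP-D3(BJ)/def2-SVP in the gas phase. The remaining one yields a 17.4 kcal/mol barrier in electronic energy above the reactant at its lowest located minimum at ωB97X-D/def2-TZVP//B3LYP-D3(BJ)/def2-SVP in the gas phase.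

What remains is how the two ends of the step stand to each other. Going from the reactant to the product, the calculation gives a 4.3 kcal/mol reaction energy in electronic energy between the separate, relaxed molecules of the two sides at B3LYP-D3(BJ)/def2-SVP in the gas phase. Those two structures also carry a 2.3 kcal/mol reaction energy in electronic energy between the separate, relaxed molecules of the two sides at B3LYP/def2-SVP//B3LYP-D3(BJ)/def2-SVP in the gas phase, and then a 2.6 kcal/mol reaction energy in electronic energy between the separate, relaxed molecules of the two sides at B3LYP-D3(BJ)/def2-TZVP//B3LYP-D3(BJ)/def2-SVP in the gas phase. The two remaining levels give a 1.6 kcal/mol reaction energy in electronic energy between the separate, relaxed molecules of the two sides at M06-2X/def2-TZVP//B3LYP-D3(BJ)/def2-SVP in the gas phase and a 3.5 kcal/mol reaction energy in electronic energy between the separate, relaxed molecules of the two sides at ωB97X-D/def2-TZVP//B3LYP-D3(BJ)/def2-SVP in the gas phase.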